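The forecaster could see the two drawn structures, the list of bonds that change, and the method to be used; it saw no energy, no length and no charge from the calculation. The reaction is `N[C:9](N)=[NH:4].C[C:7](C)=[NH:6]>>C[C:7]1(C)[NH:4][C:9](N)(N)[NH:6]1`. To name the molecules, partner A is `C[C:7](C)=[NH:6]`, which bears N6 and C7, and partner B is `[NH:4]=[C:9](N)N`, which bears N4 and C9. Each partner carries a carbon-nitrogen double bond. In the product the four labelled atoms make a four-membered ring: C7-N4 forms and N6-C9 forms, and each of the two drawn double bonds ends as a single bond of that ring. C9 keeps its two amino groups and C7 keeps its two methyl groups.

The forecaster reasoned that an even, four-centre closure of two double bonds would be unfavourable, so it expected an uneven and polar closure. The forecaster thought that the two amino groups on C9 would push electron density onto N4 and make it a good nucleophile, while C7 was thought to be the electrophilic carbon of a plain ketimine. On that reasoning the contact from N4 to C7 should be short at the saddle point. The forecaster pictured positive charge building on C9, which N6 would then capture with its lone pair, so that the contact from N6 to C9 should still be long. The forecaster argued that the barrier would be raised by giving up two double bonds, by closing a small ring and by separating charge without a solvent, and it thought that the match of nucleophile and electrophile should keep the figure from going higher. With one contact short and the other long, the forecaster judged that the transition state would sit in the middle of the path.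

Now the calculation. For the geometry of the saddle point it gives 1.69 Å for C7-N4 and 2.29 Å for N6-C9 at the transition state. A word on terms: by bond order is meant the Wiberg bond order in the IAO basis, by charge the IAO charge, at B3LYP-D3(BJ)/def2-SVP. With that settled, the bond order of C7-N4 at the transition state, 0.64, is larger than that of N6-C9, 0.17. On the flow of charge between the molecules, partner B has given up 0.40 e of charge at the transition state.

The energies need a convention: unless something else is named, an energy here is an electronic energy at ωB97M-V/def2-TZVP on geometries from B3LYP-D3(BJ)/def2-SVP in the gas phase, and a barrier is counted from the complex of the two partners. For the climb the calculation gives a 48.4 kcal/mol barrier in electronic energy above the complex of the two partners at ωB97M-V/def2-TZVP//B3LYP-D3(BJ)/def2-SVP in the gas phase. For the whole step it gives a reaction energy of 7.9 kcal/mol in electronic energy between the minima at the two ends of the path at ωB97M-V/def2-TZVP//B3LYP-D3(BJ)/def2-SVP in the gas phase.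

The guesses can now be taken one at a time. On the height of the climb, the blind forecast of 32.0 kcal/mol for the barrier in electronic energy above the complex of the two partners at ωB97M-V/def2-TZVP//B3LYP-D3(BJ)/def2-SVP in the gas phase came out 16.4 kcal/mol too low. On the place of the saddle point along the path, the blind forecast that the transition state would be central holds: this is a central transition state. On the length at the ketimine carbon, the blind forecast of 1.75 Å for C7-N4 at the transition state came out 0.06 Å too long, which counts as a hit. On the other ring contact, the forecast of 2.30 Å for N6-C9 came out 0.01 Å too long, which counts as a hit.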